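What changes at the reacting atoms when the substrate meets the bromoethane?

Begin with the drawing: `n1c(cc(c2ccccc21)-c1nc2[n:9]cccc2[nH]1)-c1ccc(cc1)F.C[CH2:5][Br:1]>>n1c(-c2ccc(F)cc2)cc(c2ccccc21)-c1nc2c(ccc[n+:9]2[CH2:5]C)[nH]1.[Br-:1]`. The substrate has a six-membered ring fused to a five-membered ring, and both rings hold nitrogen. N9 is the lone nitrogen of the pyridine-type ring, bonded to two ring carbons and carrying no hydrogen. One neighbour of N9 is a fusion carbon, which also bears the hydrogen-free nitrogen of the other ring. The remaining neighbour of N9 carries one hydrogen. The nitrogen that bears hydrogen sits on the second fusion carbon. The carbon between those two nitrogens carries a fused ring system with a fluorophenyl group on it. On the bromoethane, C5 is the methylene carbon, bonded to a methyl group and to Br1.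

Now compare the two sides. N9-C5 forms and C5-Br1 breaks. In the product, N9 carries a positive formal charge, and bromide stands apart. What happens here is a halide displacement at carbon by the ring nitrogen of a pyridine-type ring.

That leaves four open questions. How long are these two bonds at the saddle point? What bond orders do they have there? Which partner gives electrons? How high is the barrier?

Take the lengths. The reactant picture has C5-Br1 of length 1.96 Å at the start of the path. The optimised saddle point has N9-C5 measuring 1.91 Å and C5-Br1 at 2.58 Å at the saddle point. The product picture has N9-C5 at 1.48 Å at the path's end.

Now to the bonds themselves: Wiberg bond orders and charges are from GFN2-xTB. The calculation gives an N9-C5 bond order of 0.44 at the saddle point beside a C5-Br1 bond order of 0.41.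

And the electrons? The substrate has given up charge at the saddle point, and the bromoethane has taken up charge at the transition state.

Energies need a stated frame: barriers start from the separated molecules, as gas-phase free energy (low modes treated after Grimme, 298 K, 1 atm), save where noted. The origin of both geometries and energies is the neural network potential OrbMol v2. How high is the step, then? The calculation arrives at a 40.7 kcal/mol barrier. One starting conformer underlies the barrier. The potential approximates ωB97M-V/def2-TZVPD.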